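What sits on the reacting atoms, and what sits next to them? The reaction as drawn is `[F:7][C:6][F:1].CC(C)(c1ccc(C#N)cc1)[C:9]#[CH:2]>>CC(C)(c1ccc(C#N)cc1)[C:9]1=[CH:2][C@@:6]1([F:7])[F:1]`.

As drawn, from left to right, this step is an addition of a singlet carbene to an alkyne (a cyclopropene forms).

What does each molecule on the left carry? The carbene `[F:7][C:6][F:1]` is one carbon, C6, bonded to two fluorine atoms, F7 and F1, and to nothing else. The alkyne `CC(C)(c1ccc(C#N)cc1)[C:9]#[CH:2]` has its triple bond between C2 and C9. C2 stands at the end of the chain and bears one hydrogen atom. C9 bears a carbon that carries two methyl groups and a benzene ring, and that ring has a cyano group para to this carbon.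

What stands on the right? One molecule, `CC(C)(c1ccc(C#N)cc1)[C:9]1=[CH:2][C@@:6]1([F:7])[F:1]`, holds every atom of the two molecules on the left. This cyclopropene has a three-membered ring made of carbon atoms alone.

Which bonds are new? Two bonds form, C6-C2 and C6-C9, and each of them joins the carbene carbon to one end of the triple bond. C6 now has four neighbours: F7, F1, C2 and C9.

Which bonds are gone? The drawing loses no connection between two atoms. Its one change in an existing bond lies at C2-C9, a triple bond on the left and a double bond on the right.

Does any atom carry a formal charge? None of the three drawn molecules has one.

Each reaction energy is taken between the separate, relaxed molecules of the two sides; one set of geometries, optimised at B3LYP-D3(BJ)/def2-SVP, serves both levels; the energies are electronic, in the gas phase.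

This step's reaction energy reads -58.6 kcal/mol at B3LYP-D3(BJ)/def2-SVP and -51.0 kcal/mol at ωB97M-V/def2-TZVP, a shift of +7.6 kcal/mol.

Over 239 counted steps of this class, the median shift is +6.1 kcal/mol, with eight of ten between +5.0 kcal/mol and +7.3 kcal/mol; this step, one of those counted, lies over that span.

With a further step of this class in hand, its reaction energy at B3LYP-D3(BJ)/def2-SVP plus 6.1 kcal/mol stands for the one at ωB97M-V/def2-TZVP, with a margin of 1.2 kcal/mol, that span's farthest reach from its median; the margin is on the shift between the two levels alone, not on how accurate either level is.

Applied to this step, the rule turns -58.6 kcal/mol into -52.5 kcal/mol (plus 6.1 kcal/mol), against -51.0 kcal/mol at ωB97M-V/def2-TZVP; 1.5 kcal/mol apart, outside the margin.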